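Which groups sit on or next to the reacting atoms? The step is drawn as `[NH:8]=[CH2:4].CC(C)(O)[CH:5]([OH:2])[CH2:3]C>>C[CH2:3][CH2:4][NH2:8].CC(C)(O)[CH:5]=[O:2]`. In the imine `[CH2:4]=[NH:8]`, C4 is a methylene end bearing two hydrogens, double-bonded to N8, which bears one hydrogen. The diol `C[CH2:3][CH:5]([OH:2])C(C)(C)O` has a secondary carbinol carbon, C5, bearing one hydrogen and the hydroxyl group made up of O2 and H2. The other two substituents on C5 are an ethyl group, attached through its methylene carbon C3, and a neighbouring tertiary carbon that bears a second hydroxyl group and two methyl groups. C3 bears a methyl group and two hydrogens.

The steps classed with this one are steps that start from two molecules, taken from a public data set and computed anew; they share one pattern of bonds with it: a carbon-carbon bond forms, a hydrogen-nitrogen bond forms, a carbon-carbon bond breaks, a hydrogen-oxygen bond breaks, a carbon-oxygen single bond becomes a double bond and a carbon-nitrogen double bond becomes a single bond. Of a structure only the changing bonds, and which of them have an atom in common, decide on membership; 10 non-hydrogen atoms is the largest member's size.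

Which bonds change between these atoms? Two bonds form and two break. C5-C3 breaks, which detaches the ethyl group from the diol, and C4-C3 forms, which attaches that group to the methylene end of the imine. O2-H2 breaks and N8-H2 forms, which transfers H2 from oxygen to nitrogen. C5-O2 rises to a double bond and C4-N8 drops to a single bond.

How are the reacting atoms linked at the saddle point? There they form a ring of six atoms, in the sequence C3, C4, N8, H2, O2, C5, with each neighbouring pair linked by one of the six changing bonds.

What is new in the products? The amine `C[CH2:3][CH2:4][NH2:8]` is a propyl chain in which C4 now bears C3, and N8 is an amino group that holds the former H2. The aldehyde `CC(C)(O)[CH:5]=[O:2]` has a new formyl group at C5, which now bears O2 as a carbonyl oxygen.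

The two barriers are taken from the separated molecules; one level serves throughout, B3LYP-D3(BJ)/def2-SVP, for geometries and harmonic frequencies too; free energies are for ideal gases at 1 atm each, 298.15 K; in this class two molecules meet at the saddle point. Three terms lead from the electronic barrier to the free energy of activation: zero-point energy, thermal enthalpy, and minus the temperature times the entropy, each as a change. This step's barrier: 52.9 kcal/mol in electronic energy, 64.1 kcal/mol in free energy; the correction is +11.2 kcal/mol. By itself the entropy term is +12.6 kcal/mol: two molecules that moved freely are one unit at the saddle point, and that motion is now vibration. Counted over 129 of the class's steps, the correction has a median of +11.1 kcal/mol; the middle four fifths reach from +9.9 kcal/mol to +12.4 kcal/mol; the step told here lies inside that range. Adding 11.1 kcal/mol to the electronic barrier of each of these steps gave the one in free energy to within 1.3 kcal/mol in at least four cases in five: the margin to keep. Applied here the rule yields 64.0 kcal/mol, the calculation 64.1 kcal/mol; that leaves 0.1 kcal/mol, which is inside the margin. On the same geometries the more reliable ωB97M-V/def2-TZVP gives this step an electronic barrier of 64.5 kcal/mol.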